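Which bonds have to be made and broken between the labelled atoms of `C[O:2][CH2:5][CH:1](N)[NH:3]N>>C[O:2][CH:1](N)[CH2:5][NH:3]N`? What changes in this step is this: a carbon-nitrogen bond forms, a carbon-oxygen bond forms, a carbon-nitrogen bond breaks and a carbon-oxygen bond breaks; the class of this step holds steps that start from one molecule, taken from two public data sets and computed anew, that share one pattern of such changes with it. Of a structure only the changing bonds, and which of them have an atom in common, decide on membership; 10 non-hydrogen atoms is the largest member's size.

What are you looking at in the reactant? It is an open chain of seven non-hydrogen atoms, with no ring and no formal charge drawn, and its two neighbouring carbons are C5 and C1. C5 is a methylene carbon, and it carries O2, the oxygen of a methoxy group. C1 bears one hydrogen, an amino group and N3. And what is N3? It is the inner nitrogen of a hydrazine unit, bearing one hydrogen and a terminal amino group.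

Now take the four changes by their labels. C5-O2 breaks and C1-N3 breaks. C1-O2 forms and C5-N3 forms. Which atoms make up the ring at the transition state? C1, O2, C5 and N3 are the members of that ring of four atoms. And what does each reacting atom bear in the product? C1 now carries O2 beside its amino group and its one hydrogen, and O2 links C1 to the methyl group. C5 now carries N3 beside its two hydrogens, and N3 links C5 to the terminal amino group.

Barriers from the minimum at the reactant end of the path, in electronic energy, in the gas phase, on geometries optimised at B3LYP-D3(BJ)/def2-SVP. This step's barrier reads 78.1 kcal/mol at B3LYP/def2-SVP and 77.4 kcal/mol at B3LYP-D3(BJ)/def2-SVP, a move by -0.7 kcal/mol. Among the 107 steps of its class computed alike the median move is -0.2 kcal/mol; between -0.8 kcal/mol and +0.3 kcal/mol lie eight of ten: this step lies inside that span. A small median move, -0.2 kcal/mol: the allowance is what to mind; the barrier at B3LYP-D3(BJ)/def2-SVP of a next step computed alike is estimated by its barrier at B3LYP/def2-SVP with the class's median added, give or take 0.6 kcal/mol: eight of ten or more of the counted steps lay inside. This step's own barriers, 78.1 kcal/mol at B3LYP/def2-SVP and 77.4 kcal/mol at B3LYP-D3(BJ)/def2-SVP, differ by 0.7 kcal/mol; the class's median added gives a sum of 77.9 kcal/mol, 0.5 kcal/mol away: within the allowance. This step is itself among the 107 steps counted. B3LYP-D3(BJ)/def2-SVP puts this step's barrier too low: on the same geometries ωB97M-V/def2-TZVP gives 86.2 kcal/mol.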